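`CO[C:6]([CH:1]=[CH2:5])=[CH2:8].NC(=O)[CH:7]=[CH2:9]`

When the group on C6 of a diene changes, what happens to the barrier of its ring closure with an unsaturated amide, and which other quantity changes along with it? All five members join a diene to the same amide, `C=CC(N)=O`. Written out for the methoxy member, the reaction is `CO[C:6]([CH:1]=[CH2:5])=[CH2:8].NC(=O)[CH:7]=[CH2:9]>>CO[C:6]1=[CH:1][CH2:5][C@H:7](C(N)=O)[CH2:9][CH2:8]1`. Two new bonds form, C5-C7 and C8-C9. C1-C6 rises to a double bond, and C5-C1, C6-C8 and C7-C9 each drop to a single bond. The product is a six-membered ring with its double bond between C1 and C6. At the transition state the reacting atoms form a ring of six atoms in every member, and ring size separates none of them.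

Where does the varied group sit relative to these changes? C6 forms neither new bond itself. It is bonded to C8, one end of C8-C9, and stands two bonds from C5, one end of C5-C7. C7 carries the amide group, and C9 is the methylene end of the amide partner's double bond. In the product ring, C6 and C7 stand opposite each other, three bonds apart along either side.

The members fall into two groups by the atom bonded to C6. The methoxy member uses `C=CC(=C)OC` and the acetoxy member uses `C=CC(=C)OC(C)=O`; in both, that atom is oxygen. This oxygen carries a methyl group in the methoxy member and a carbonyl carbon in the acetoxy member. The methyl, trifluoromethyl and ethyl members use `C=CC(=C)C`, `C=CC(=C)C(F)(F)F` and `C=CC(=C)CC`; in these three, that atom is carbon. This carbon carries three hydrogens in the methyl group, three fluorines in the trifluoromethyl group, and two hydrogens and a methyl group in the ethyl group.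

Now the barriers: how high is each one? What follows is electronic energy at ωB97M-V/def2-TZVP on geometries from B3LYP-D3(BJ)/def2-SVP in the gas phase wherever nothing else is named, with each barrier counted from the separated molecules. The members are compared by their endo transition states, and the exo ones are left out. In the pair bound through oxygen, the barrier in electronic energy above the separated molecules at ωB97M-V/def2-TZVP//B3LYP-D3(BJ)/def2-SVP in the gas phase for the methoxy member, 17.2 kcal/mol, and that for the acetoxy member, 16.3 kcal/mol, are about the same. Among the groups bound through carbon, the barrier in electronic energy above the separated molecules at ωB97M-V/def2-TZVP//B3LYP-D3(BJ)/def2-SVP in the gas phase for the trifluoromethyl member, 16.0 kcal/mol, is lower than that for the methyl member, 17.4 kcal/mol. Next comes a barrier for the ethyl member of 16.9 kcal/mol in electronic energy above the separated molecules at ωB97M-V/def2-TZVP//B3LYP-D3(BJ)/def2-SVP in the gas phase. Over all five members the calculation finds a range of 1.4 kcal/mol between the lowest and the highest value of the barrier in electronic energy above the separated molecules at ωB97M-V/def2-TZVP//B3LYP-D3(BJ)/def2-SVP in the gas phase in the series.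

Does the reaction energy change from member to member along with the barrier? In rising order of the reaction energy in electronic energy between the separate, relaxed molecules of the two sides at ωB97M-V/def2-TZVP//B3LYP-D3(BJ)/def2-SVP in the gas phase: the acetoxy member, -51.9 kcal/mol; the trifluoromethyl member, -50.6 kcal/mol; the ethyl member, -47.7 kcal/mol, and the methyl member, -47.4 kcal/mol, about the same; the methoxy member, -46.1 kcal/mol.

The remaining questions concern the two new bonds at the transition state. By bond order is meant the Wiberg bond order in the IAO basis, at B3LYP-D3(BJ)/def2-SVP. How long is C5-C7 in each member? In rising order of the length of C5-C7 at the transition state: the acetoxy member, 2.42 Å, and the ethyl member, 2.43 Å, and the methyl member, 2.43 Å, and the trifluoromethyl member, 2.45 Å, about the same; the methoxy member, 2.58 Å. What share of its change has that bond made? In rising order of the share of its change in bond order that C5-C7 has made at the transition state: the methoxy member, 21%; the ethyl member, 27%, and the methyl member, 27%, and the trifluoromethyl member, 27%, and the acetoxy member, 28%, about the same.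

How does C8-C9 stand in the same structures? The groups bound through oxygen give C8-C9 at 2.08 Å at the transition state of the methoxy member and C8-C9 at 2.09 Å at the transition state of the acetoxy member. The groups bound through carbon give C8-C9 at 2.11 Å at the transition state of the methyl member, C8-C9 at 2.13 Å at the transition state of the trifluoromethyl member and C8-C9 at 2.15 Å at the transition state of the ethyl member. As for bond order, C8-C9 has made 45% of its change in bond order at the transition state of the methoxy member, and C8-C9 has made 45% of its change in bond order at the transition state of the acetoxy member. Among the carbon-bound groups, C8-C9 has made 43% of its change in bond order at the transition state of the methyl member, C8-C9 has made 41% of its change in bond order at the transition state of the trifluoromethyl member, and C8-C9 has made 41% of its change in bond order at the transition state of the ethyl member.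

Which of the two new bonds has come further? At the transition state of the methoxy member, C5-C7 is less advanced than C8-C9, and at the transition state of the methyl member, C8-C9 is further along than C5-C7. Where does the saddle point lie on the path from the separated molecules to the ring? The transition state is early in all five members.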